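Which groups sit at the reacting atoms? The left side is `N#CCC[CH2:9][N+:2]#[C-:7]` and the right side is `N#CCC[CH2:9][C:7]#[N:2]`. The step drawn here, read from left to right, is a rearrangement of an isocyanide to a nitrile.

What is the molecule on the left? It is a chain of three methylene carbons with a cyano group at one end and an isocyano group at the other. C9 is the methylene carbon at the isocyano end, bonded to N2 and to a further methylene carbon, and two methylene carbons separate it from the cyano group. N2 carries a formal positive charge; C7, the terminal atom of the isocyano group, carries a formal negative charge.

What is the molecule on the right? It is pentanedinitrile, with a cyano group at each end of the chain. C7 is the carbon of one of these groups, N2 its terminal atom, and neither bears a formal charge.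

Which bonds change? C9-C7 forms, and C9-N2 breaks.

Each reaction energy is taken between the reactant and the product, each at its lowest located minimum; the two levels differ in how the energy is computed, not in the structures: the geometries are those of B3LYP-D3(BJ)/def2-SVP; the energies are electronic, in the gas phase.

This step's reaction energy reads -19.9 kcal/mol at B3LYP-D3(BJ)/def2-SVP and -20.3 kcal/mol at ωB97M-V/def2-TZVP, a shift of -0.4 kcal/mol.

For this class (192 counted steps), the median shift is -0.5 kcal/mol, with eight of ten between -0.6 kcal/mol and -0.3 kcal/mol; among those counted, this step lies inside that span.

Given a further step of the class, its reaction energy at B3LYP-D3(BJ)/def2-SVP less 0.5 kcal/mol stands for the one at ωB97M-V/def2-TZVP, with a margin of 0.2 kcal/mol, as far as that span reaches from the median; the margin tells how well the one level can stand in for the other in this class, not how accurate either is.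

For this step the rule yields -19.9 kcal/mol less 0.5 kcal/mol, that is -20.4 kcal/mol; the value computed at ωB97M-V/def2-TZVP is -20.3 kcal/mol, 0.1 kcal/mol away, inside the margin.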